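The structures `Cl[C:1][CH2:8]c1cccnc1>>Cl/[CH:1]=[CH:8]/c1cccnc1` place a chlorine atom on C1 and a pyridine ring on the neighbouring C8. On the left, C1 carries no hydrogen, while C8 carries two, one of them H8. On the right, the former H8 sits on C1, next to the chlorine, and C8 keeps the ring and one hydrogen. As drawn, from left to right, this step is a 1,2-shift of hydrogen in a singlet carbene. H8-C1 forms, H8-C8 breaks, and C8-C1 rises to a double bond in the same step. How high is the saddle point between the two ends? And how far does that number move with the kind of energy, with the level of theory and with the solvent?

The level is ωB97M-V/def2-TZVP//B3LYP-D3(BJ)/def2-SVP in the gas phase and the energies are given in electronic energy, unless something else is named; a barrier is counted from the reactant at its lowest located minimum. Counted this way, the calculation finds a barrier in electronic energy above the reactant at its lowest located minimum at ωB97M-V/def2-TZVP//B3LYP-D3(BJ)/def2-SVP in the gas phase that comes to 8.0 kcal/mol. The first correction is the zero-point energy, and the step then has a barrier in electronic energy with zero-point energy above the reactant at its lowest located minimum at ωB97M-V/def2-TZVP//B3LYP-D3(BJ)/def2-SVP in the gas phase that comes to 6.2 kcal/mol. For enthalpy, the step has a barrier in enthalpy above the reactant at its lowest located minimum at ωB97M-V/def2-TZVP//B3LYP-D3(BJ)/def2-SVP in the gas phase that comes to 5.9 kcal/mol. Passing to free energy, the saddle point carries a barrier in free energy (harmonic, 1 atm) above the reactant at its lowest located minimum at ωB97M-V/def2-TZVP//B3LYP-D3(BJ)/def2-SVP in the gas phase that comes to 7.2 kcal/mol. A separate treatment of the low modes leaves the step with a barrier in free energy (low modes after Grimme, 1 atm) above the reactant at its lowest located minimum at ωB97M-V/def2-TZVP//B3LYP-D3(BJ)/def2-SVP in the gas phase that comes to 6.6 kcal/mol. The standard state of a free energy for a dissolved species is the reference concentration to which that free energy refers, taken in place of a reference pressure. On that footing, the two treatments give a barrier in free energy (harmonic, 1 M) above the reactant at its lowest located minimum at ωB97M-V/def2-TZVP//B3LYP-D3(BJ)/def2-SVP in the gas phase that comes to 7.2 kcal/mol and a barrier in free energy (low modes after Grimme, 1 M) above the reactant at its lowest located minimum at ωB97M-V/def2-TZVP//B3LYP-D3(BJ)/def2-SVP in the gas phase that comes to 6.6 kcal/mol.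

The same geometries also carry other levels of theory. On the geometries optimised at B3LYP-D3(BJ)/def2-SVP, the saddle point's and those of the minima on both sides, the barrier in electronic energy above the reactant at its lowest located minimum in the gas phase comes to 8.6 kcal/mol at B3LYP-D3(BJ)/def2-SVP, 8.1 kcal/mol at B3LYP/6-31G(d), 9.4 kcal/mol at B3LYP-D3(BJ)/6-31G(d), 6.7 kcal/mol at M06-2X/6-311+G(d,p) and 8.0 kcal/mol at ωB97M-V/def2-TZVP. Each of these can be set against the energy at the level of the geometry. First, in electronic energy in the gas phase, the change from B3LYP-D3(BJ)/def2-SVP to B3LYP/6-31G(d)//B3LYP-D3(BJ)/def2-SVP moves the barrier, counted from the reactant at its lowest located minimum, by 0.5 kcal/mol, which counts as about the same. Next, in electronic energy in the gas phase, the change from B3LYP-D3(BJ)/def2-SVP to B3LYP-D3(BJ)/6-31G(d)//B3LYP-D3(BJ)/def2-SVP moves the barrier, counted from the reactant at its lowest located minimum, by 0.8 kcal/mol, which counts as about the same. Then, in electronic energy in the gas phase, the change from B3LYP-D3(BJ)/def2-SVP to M06-2X/6-311+G(d,p)//B3LYP-D3(BJ)/def2-SVP lowers the barrier, counted from the reactant at its lowest located minimum, by 1.9 kcal/mol.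

Solvent comes last, as a continuum around the same step. Going from the gas phase to a conductor-like polarizable continuum model of acetonitrile at B3LYP-D3(BJ)/def2-SVP, in electronic energy, moves the barrier, counted from the reactant at its lowest located minimum, by 0.2 kcal/mol, which counts as about the same. Next, going from the gas phase to the SMD (solvation model based on density) continuum model of acetonitrile at B3LYP-D3(BJ)/def2-SVP, in electronic energy, lowers the barrier, counted from the reactant at its lowest located minimum, by 1.2 kcal/mol. For the other solvent, going from the gas phase to a conductor-like polarizable continuum model of toluene at B3LYP-D3(BJ)/def2-SVP, in electronic energy, moves the barrier, counted from the reactant at its lowest located minimum, by 0.1 kcal/mol, which counts as about the same.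

Where does the step lead? The path shows a reaction energy of -64.6 kcal/mol in electronic energy between the minima at the two ends of the path at B3LYP-D3(BJ)/def2-SVP in the gas phase. The path ends with a reaction energy of -59.7 kcal/mol in electronic energy between the minima at the two ends of the path at ωB97M-V/def2-TZVP//B3LYP-D3(BJ)/def2-SVP in the gas phase.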